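`O=[S:8](C1CC1)C1CC1.C[C:3](=[O:4])[O:5][OH:9]`

Two cyclopropyl groups and one oxygen, drawn doubly bonded, sit on the sulfur S8 of the sulfoxide `O=[S:8](C1CC1)C1CC1`. Each cyclopropyl group is a ring of three carbons. Each of these groups is joined to S8 through one of its ring carbons, and no other group stands on the sulfur. The partner is the peracid `C[C:3](=[O:4])[O:5][OH:9]`. Its carbonyl carbon C3 bears a methyl group, holds O4 by a double bond and holds O5 by a single bond. O5 is bonded to O9, and O9 carries the hydrogen H9. The atom that reaches the sulfur, O9, therefore has two neighbours as drawn: the peroxide oxygen O5 and the hydrogen H9.

With its labels, the whole reaction is `O=[S:8](C1CC1)C1CC1.C[C:3](=[O:4])[O:5][OH:9]>>O=[S:8](C1CC1)(C1CC1)=[O:9].C[C:3]([OH:4])=[O:5]`.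

As drawn, from left to right, this step is an oxidation of a sulfoxide to a sulfone by a peracid.

The drawing names four bonds that form or break. S8-O9 forms, and the sulfur then carries two oxygens along with its two cyclopropyl groups. O9-O5 breaks, and O9 leaves the peracid for good. O9-H9 breaks as well, and H9-O4 forms: the hydrogen passes from the outer peroxide oxygen to the oxygen that was drawn as the carbonyl oxygen. Around C3 the drawing changes in the same step. C3-O4 drops to a single bond, and O5-C3 rises to a double bond. The two oxygens on C3 thus trade places in the drawing: O4 is now the oxygen that bears hydrogen, and O5 is the carbonyl oxygen.

The remaining atoms stay as they were. The methyl group stays on C3, the oxygen already on S8 stays there, and no bond of either cyclopropyl ring forms or breaks as drawn. The two products are the sulfone `O=S(=O)(C1CC1)C1CC1`, whose sulfur bears two oxygens and two cyclopropyl groups, and the carboxylic acid `CC(=O)O`, which has the carbon skeleton of the peracid and one oxygen fewer.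

How far a bond has come means the share that it has made of its change in Wiberg bond order between the path's two ends; energies are electronic, at B3LYP-D3(BJ)/def2-SVP, in the gas phase, counted from the complex of the two partners.

11.0 kcal/mol up to the saddle point, -66.3 kcal/mol from end to end of the path.

The saddle point in numbers: S8-O9 2.20 Å (bond order 0.29), H9-O4 1.70 Å (bond order 0.12), O9-H9 1.00 Å (bond order 0.73) and O9-O5 1.76 Å (bond order 0.55).

On the mean the four forming and breaking bonds have come 20% of their way at the saddle point; the 47 steps of its class computed alike show a median of 24%, eight of ten between 21% and 26%: this step lies at the lower edge of that span, within a point of its end.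

These steps split at their median reaction energy, -64.1 kcal/mol: the more downhill half has its saddle points at a median of 23%, the other half at 25%: 2 points apart, the more downhill half the less far along, but step by step the tie is weak (a correlation of +0.46 between reaction energy and progress; under +0.50): in this class the two halves do not part clearly; this step is of the more downhill half.

Beside two other classes computed alike, from the most downhill on, each with its median reaction energy and the median of how far the bonds have come at its saddle points: this step's own class, 47 steps: -64.1 kcal/mol, 24%; 237 steps of the kind a four-electron ring opening of a 2H-oxete: -27.4 kcal/mol, 49%; 181 steps of the kind a 1,3-silyl shift of an allylsilane: +4.2 kcal/mol, 51%.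

On a next step of this step's class allow for 3 points to either side of the class's median: eight of ten or more of its steps lie within that. The def2-SVP basis is too small for the bonds of oxidised sulfur. B3LYP-D3(BJ)/def2-SVP puts this step's reaction energy too high: on the same geometries ωB97M-V/def2-TZVP gives -79.5 kcal/mol. At ωB97M-V/def2-TZVP the median reaction energy for this step's class would be about -78 kcal/mol in place of -64.1 kcal/mol.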